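When `CC(=O)O/[CH:6]=[CH:2]\[CH:8]=[CH2:9]` meets `O=C/[CH:5]=[CH:3]/Cl`, which carbon joins which, and how high is each way of doing it?

I read the labels. C9 is the methylene end of the diene. C6 is the other end, and it carries the acetoxy group. In the partner, C5 carries the aldehyde group and C3 carries the chlorine. Two bonds must form, and the ends can pair in two ways. In the ortho pairing, C9-C3 and C6-C5 form. In the meta pairing, C9-C5 and C6-C3 form. Either way, C8-C2 rises to a double bond, while C9-C8, C2-C6 and C3-C5 each drop to a single bond.

Each pairing comes as exo and as endo. I now have four paths and four products: `CC(=O)O[C@H]1C=CC[C@H](Cl)[C@H]1C=O` for exo ortho, `CC(=O)O[C@@H]1C=CC[C@H](Cl)[C@H]1C=O` for endo ortho, `CC(=O)O[C@H]1C=CC[C@H](C=O)[C@H]1Cl` for endo meta and `CC(=O)O[C@H]1C=CC[C@@H](C=O)[C@@H]1Cl` for exo meta. In all four transition states the aldehyde's carbonyl group is s-cis to the reacting double bond beside it, and the reacting atoms form a ring of six atoms.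

One convention comes in here: the bond orders are of Wiberg's kind, in the IAO basis, at B3LYP-D3(BJ)/def2-SVP. I take the paths one at a time.

I start with exo ortho. The optimised structure has C9-C3 at 1.96 Å and C6-C5 at 2.84 Å at the transition state of the exo ortho path. The two forming bonds have made 34% of their change in bond order on average.

Endo ortho makes the same pair of bonds. The calculation finds C9-C3 at 2.04 Å and C6-C5 at 2.49 Å at the transition state of the endo ortho path. The two forming bonds have made 36% of their change in bond order on average.

Now the meta pairing, with endo meta. Its computed structure has C9-C5 at 2.32 Å and C6-C3 at 2.16 Å at the transition state of the endo meta path. The two forming bonds have made 37% of their change in bond order on average.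

Exo meta is the fourth. Here I find C9-C5 at 2.39 Å and C6-C3 at 2.11 Å at the transition state of the exo meta path. The two forming bonds have made 36% of their change in bond order on average.

Now the heights. All four paths start from the same two molecules. What follows is electronic energy at ωB97M-V/def2-TZVP on geometries from B3LYP-D3(BJ)/def2-SVP in the gas phase wherever nothing else is named, with each barrier counted from the separated molecules. In rising order of the barrier in electronic energy above the separated molecules at ωB97M-V/def2-TZVP//B3LYP-D3(BJ)/def2-SVP in the gas phase: the endo ortho path, 18.9 kcal/mol, and the exo meta path, 19.2 kcal/mol, and the exo ortho path, 19.6 kcal/mol, about the same; the endo meta path, 22.4 kcal/mol.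

Do endo ortho and exo meta separate? The barrier in electronic energy above the separated molecules at ωB97M-V/def2-TZVP//B3LYP-D3(BJ)/def2-SVP in the gas phase of the endo ortho path and that of the exo meta path lie 0.3 kcal/mol apart, which counts as about the same. The endo ortho path and the exo meta path lie too close to name a winner.

What about exo ortho? The barrier in electronic energy above the separated molecules at ωB97M-V/def2-TZVP//B3LYP-D3(BJ)/def2-SVP in the gas phase of the endo ortho path and that of the exo ortho path lie 0.7 kcal/mol apart, which counts as about the same.

And endo meta? The barrier in electronic energy above the separated molecules at ωB97M-V/def2-TZVP//B3LYP-D3(BJ)/def2-SVP in the gas phase of the endo ortho path lies 3.5 kcal/mol below that of the endo meta path.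

I turn to what sets the transition states apart, one question at a time. Which new bond has come further on the ortho paths? At the transition state of the exo ortho path, C9-C3 is further along than C6-C5. Also, at the transition state of the endo ortho path, C6-C5 is less advanced than C9-C3.

How even is the bond making on each path? For the ortho pairing I read a synchronicity of 0.49 at the transition state of the exo ortho path and a synchronicity of 0.65 at the transition state of the endo ortho path. For the meta pairing I read a synchronicity of 0.88 at the transition state of the endo meta path and a synchronicity of 0.83 at the transition state of the exo meta path.

Where do the transition states stand along the paths? The transition state is early in all four paths.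

What do the four products come to? In rising order of the reaction energy in electronic energy between the separate, relaxed molecules of the two sides at ωB97M-V/def2-TZVP//B3LYP-D3(BJ)/def2-SVP in the gas phase: the exo meta path, -46.1 kcal/mol, and the endo ortho path, -45.8 kcal/mol, and the exo ortho path, -45.8 kcal/mol, and the endo meta path, -45.1 kcal/mol, about the same.

One more set of barriers remains. I note an 11.2 kcal/mol barrier in electronic energy above the separated molecules at B3LYP-D3(BJ)/def2-SVP in the gas phase on the exo ortho path. Next comes a 10.9 kcal/mol barrier in electronic energy above the separated molecules at B3LYP-D3(BJ)/def2-SVP in the gas phase on the endo ortho path. Then I read a 14.9 kcal/mol barrier in electronic energy above the separated molecules at B3LYP-D3(BJ)/def2-SVP in the gas phase on the endo meta path. The fourth entry is an 11.2 kcal/mol barrier in electronic energy above the separated molecules at B3LYP-D3(BJ)/def2-SVP in the gas phase on the exo meta path.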